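The forecaster in this case saw the drawn structures and the bonds that change and no number of the calculation. The reaction before it is `O=C[C:9]#[N+:2][S-:6].CC(C)(C)C(=O)[CH:8]=[CH2:3]>>CC(C)(C)C(=O)[C@@H:8]1[S:6][N:2]=[C:9](C=O)[CH2:3]1`. The step drawn here, read from left to right, is a 1,3-dipolar cycloaddition of a nitrile sulfide to an alkene. Partner A is `O=C[C:9]#[N+:2][S-:6]`, which bears N2, S6 and C9, and partner B is `[CH2:3]=[CH:8]C(=O)C(C)(C)C`, which bears C3 and C8.

The structures can be read directly. In partner A, C9 bears the formyl group and is joined by a triple bond to N2, which carries a positive formal charge and is bonded to S6, which carries a negative one. In partner B, C8 bears the tert-butyl ketone and is joined by a double bond to C3, the terminal methylene. Two bonds form, C9-C3 and S6-C8, while C3-C8 drops to a single bond and C9-N2 is drawn as a double bond on the product side. The product is drawn with a five-membered ring.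

The forecaster reasoned that C9 would be the electrophilic end of the dipole because of the formyl group beside it. It reasoned that C3 would carry the larger coefficient of the alkene's filled orbital. The strongest early interaction should therefore lie between C9 and C3. The forecaster expected the contact between S6 and C8 to trail at a larger separation, because sulfur would be soft and its bond to carbon would be long even when complete. The forecaster pictured the nitrile sulfide as a high-energy dipole that would decompose easily. It thought the formyl group would lower the dipole's accepting orbital and that the tert-butyl ketone would activate the alkene in a complementary sense. The forecaster judged the barrier from these features. The forecaster expected a strongly exothermic step. From this it inferred an early saddle point with both forming bonds still long relative to their final lengths.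

The calculation can now be taken item by item, beginning with the geometry. The path has a single stage, and its saddle point has a single imaginary frequency of 267i cm-1. The optimised structure there has C9-C3 at 2.26 Å at the transition state, and the forecast of 2.20 Å for C9-C3 was 0.06 Å too short, which counts as a hit. The contact at sulfur shows S6-C8 at 3.04 Å. The forecast of 2.60 Å for S6-C8 was 0.44 Å too short. The path runs on to C9-C3 at 1.51 Å at the product end of the path and S6-C8 at 1.89 Å.

Distances alone leave open how far the electrons have moved at the saddle point. Bond orders are Wiberg bond orders in the IAO basis and charges are IAO charges, at B3LYP-D3(BJ)/def2-SVP. The two new contacts appear as C9-C3 with a bond order of 0.23 at the transition state and S6-C8 with a bond order of 0.13. Of the bonds already in place, the structure keeps C9-N2 with a bond order of 2.13 and C3-C8 with a bond order of 1.69. As for the motion across the saddle point, of the stretching of the two forming bonds in the imaginary mode, C9-C3 makes up 86%. In sequence, along the path C9-C3 changes before S6-C8. Expressed as progress, C9-C3 has made 23% of its change in bond order at the transition state, and S6-C8 has made 14% of its change in bond order. On average the two forming bonds stand at 19% of their change in bond order. The blind forecast that the transition state would be early holds: the transition state is early. In charge, the structure shows a net charge of 0.02 e on partner A at the transition state and a net charge of -0.02 e on partner B at the transition state.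

Turning from geometry to energy, unless something else is named, an energy here is an electronic energy at ωB97M-V/def2-TZVP on geometries from B3LYP-D3(BJ)/def2-SVP in the gas phase, and a barrier is counted from the separated molecules. The overall change comes to a -60.2 kcal/mol reaction energy in electronic energy between the separate, relaxed molecules of the two sides at ωB97M-V/def2-TZVP//B3LYP-D3(BJ)/def2-SVP in the gas phase. Across the two partners, the gap from the HOMO of partner A to the LUMO of partner B at B3LYP-D3(BJ)/def2-SVP, 5.2 eV, is larger than the gap from the HOMO of partner B to the LUMO of partner A at B3LYP-D3(BJ)/def2-SVP, 3.6 eV. The cost of reshaping them can be stated separately: the electronic distortion energy of partner B at B3LYP-D3(BJ)/def2-SVP in the gas phase, 2.3 kcal/mol, is smaller than that of partner A, 8.4 kcal/mol. Against this stands an electronic interaction energy of -14.5 kcal/mol between the two distorted partners at the transition state at B3LYP-D3(BJ)/def2-SVP in the gas phase. The height of the step remains. The calculation gives a 9.8 kcal/mol barrier in electronic energy above the complex of the two partners at ωB97M-V/def2-TZVP//B3LYP-D3(BJ)/def2-SVP in the gas phase. The second reference yields a 0.9 kcal/mol barrier in electronic energy above the separated molecules at ωB97M-V/def2-TZVP//B3LYP-D3(BJ)/def2-SVP in the gas phase. The blind forecast of 11.0 kcal/mol for the barrier in electronic energy above the separated molecules at ωB97M-V/def2-TZVP//B3LYP-D3(BJ)/def2-SVP in the gas phase was 10.1 kcal/mol too high.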